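How far along its path does the saddle point of this beta-lactone step lie, and where does that stand among steps of its kind?

Let us start at the reactant end of the path, before any bond has started to change, with the beta-lactone `CC(C)(C)[C@@H:8]1[CH2:1][O:4][C:6]1=O`. The whole step, as drawn, is `CC(C)(C)[C@@H:8]1[CH2:1][O:4][C:6]1=O>>CC(C)(C)[CH:8]=[C:6]=O.[CH2:1]=[O:4]`. The step drawn here, read from left to right, is a [2+2] cycloreversion of a beta-lactone to a ketene and a carbonyl compound.

Walk round the reactant atom by atom. Its ring has four members. Going round it, the atoms run C8, C1, O4, C6 and back to C8. C1 is a methylene carbon: it bears two hydrogens and no other group. O4 is the ring oxygen of the ester, joined to C1 on one side and to C6 on the other. C6 is the carbonyl carbon, and its carbonyl oxygen stands outside the ring and carries no label. C8 is the carbon next to that carbonyl. It bears one hydrogen and a tert-butyl group. With C1 and C6 as its other neighbours, C8 is a stereocentre as drawn.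

Now, which bonds change? Look at the right-hand side, which holds two molecules: the ketene `CC(C)(C)[CH:8]=[C:6]=O` and the carbonyl compound `[CH2:1]=[O:4]`, which is formaldehyde. C1 and O4 stand in formaldehyde, joined to each other. C8 and C6 stand in the ketene, joined to each other. Each product carries away one side of the ring, so the two ring bonds that link those pairs have to go: C8-C1 breaks, and O4-C6 breaks. These two bonds lie opposite each other in the ring. No new pair of atoms gets joined in this step. The two ring bonds that stay are single in the lactone and double in the products: C8-C6 rises to a double bond, and C1-O4 rises to a double bond.

The groups travel with their atoms. C8 keeps its hydrogen and its tert-butyl group, and in the ketene it is a stereocentre no longer. C6 keeps its carbonyl oxygen, so it ends with a double bond on each side, one to C8 and one to that oxygen. C1 keeps both hydrogens and becomes the methylene end of formaldehyde, and O4 becomes its carbonyl oxygen. Outside the ring, C8 alone carries a carbon group.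

At B3LYP-D3(BJ)/def2-SVP in the gas phase: electronic energies, counted from the minimum at the reactant end of the path; a bond's progress is the share made of its change in Wiberg bond order between the path's two ends. This step's barrier is 57.4 kcal/mol and its reaction energy +32.6 kcal/mol. The saddle point has C8-C1 at 2.25 Å (bond order 0.35) and O4-C6 at 1.88 Å (bond order 0.37). On the mean the two breaking bonds have come 65% of their way at the saddle point; the 143 steps of its class computed alike show a median of 62%, eight of ten between 55% and 68%: this step lies inside that span. Cut in two at their median reaction energy, +25.4 kcal/mol, these steps part so: the less uphill half has its saddle points at a median of 57%, the other half at 65%: in this class the bonds have come less far at the saddle points of the less uphill steps; this step is of the more uphill half. Three classes, computed alike and ordered by their median reaction energies, each with that median and, behind it, the median of how far the bonds have come at its saddle points: a diimide reduction of an alkene, 222 steps: -71.4 kcal/mol, 21%; a hetero-Diels-Alder reaction of a diene with a heterodienophile, 614 steps: -15.4 kcal/mol, 43%; this step's class, 143 steps: +25.4 kcal/mol, 62%. On a next step of this step's class allow for 7 points to either side of the class's median: eight of ten or more of its steps lie within that; less far the less uphill that next step is.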